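At the reactant end of the path, no bond joins the two partners. The reaction as drawn is `CC[C:8]#[N+:2][N-:4]C.C[C:1](CO)=[CH2:9]>>CC[C:8]1=[N:2][N:4](C)[C@@:1](C)(CO)[CH2:9]1`. As drawn, from left to right, this step is a 1,3-dipolar cycloaddition of a nitrile imine to an alkene.

In the nitrile imine `CC[C:8]#[N+:2][N-:4]C`, C8 carries an ethyl group and is drawn with a triple bond to N2, which bears a formal positive charge. N2 is joined to N4, which bears a formal negative charge and a methyl group. In the alkene `[CH2:9]=[C:1](C)CO`, C1 and C9 share the double bond: C9 is a methylene end, and C1 carries a methyl group and a hydroxymethyl group. Reading the two drawings side by side, two bonds must form, C8-C9 and N4-C1. The product `CC[C:8]1=[N:2][N:4](C)[C@@:1](C)(CO)[CH2:9]1` holds a five-membered ring, made up of C8, N2, N4, C1 and C9 in turn. In it C9-C1 drops to a single bond, C8-N2 is drawn as a double bond, and the formal charges on N2 and N4 are gone. The ethyl group stays on C8 and the methyl group stays on N4, both outside the ring. C1 is a stereocentre as drawn, with four different neighbours.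

From here on, energies are given in electronic energy at B3LYP-D3(BJ)/def2-SVP in the gas phase and a barrier is counted from the complex of the two partners, unless something else is named. Throughout, the bond orders are of Wiberg's kind, in the IAO basis. The atoms to watch along the path are the pairs C8 with C9 and N4 with C1. For these two pairs, at 26% of the stretch of the path in which the bonds change, the electronic energy at B3LYP-D3(BJ)/def2-SVP in the gas phase is 8.9 kcal/mol above the complex of the two partners, with C8-C9 at 2.39 Å (bond order 0.18), N4-C1 at 2.55 Å (0.13).

Where does the transition state lie? The transition state is reached at 32% of the stretch of the path in which the bonds change. By the second measure of position, the two forming bonds have made 22% of their change in bond order at the transition state, on average: by that measure (under 40% early, over 60% late) it is early; where it lies on the way, in per cent of the stretch, is another measure. How high is this saddle point? The step carries a barrier of 9.2 kcal/mol in electronic energy above the complex of the two partners at B3LYP-D3(BJ)/def2-SVP in the gas phase, alongside a barrier of 10.9 kcal/mol in electronic energy above the complex of the two partners at ωB97M-V/def2-TZVP//B3LYP-D3(BJ)/def2-SVP in the gas phase. In the calculation, the path runs in one stage.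

How do C8-C9 and N4-C1 stand on the product side of the transition state? At 76% of the stretch of the path in which the bonds change, the electronic energy at B3LYP-D3(BJ)/def2-SVP in the gas phase is 20.3 kcal/mol below the complex of the two partners, with C8-C9 at 1.62 Å (bond order 0.92), N4-C1 at 2.03 Å (0.66). From the point at 76% of that stretch the energy has 36.6 kcal/mol yet to fall to the minimum at the product end of the path. The step has a -56.9 kcal/mol reaction energy in electronic energy between the minima at the two ends of the path at B3LYP-D3(BJ)/def2-SVP in the gas phase.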